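Which bonds have to be made and broken in `O=[S:4]1(=O)[CH2:8][CH:5]=[CH:1][C:9](c2ccc(C(F)(F)F)cc2)=[CH:7][CH2:10]1>>O=[S:4]=O.FC(F)(F)c1ccc(/[C:9](=[CH:1]/[CH:5]=[CH2:8])[CH:7]=[CH2:10])cc1`?

C8-S4 and C10-S4 break, two bonds at the one sulfur atom, and no new bond joins atoms that stand apart in the reactant. The step drawn here, read from left to right, is a cheletropic loss of sulfur dioxide from a 2,7-dihydrothiepine 1,1-dioxide to a hexa-1,3,5-triene whose middle double bond is cis along the chain.

Let us take the reactant atom by atom. It is a single ring of seven atoms, one sulfur and six carbons, and the sulfur atom carries two oxygens. S4 is bonded to C8 and to C10, and both of these are methylene carbons with two hydrogens each. From C8 a single bond leads to C5, C5 is double-bonded to C1, a single bond joins C1 to C9, C9 is double-bonded to C7, and a single bond joins C7 to C10. C1, C5 and C7 carry one hydrogen each. C9 carries a phenyl ring, and on that ring a trifluoromethyl group stands para to C9.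

The product side has two separate molecules. One is sulfur dioxide, made up of S4 and its two oxygens. The other is an open chain of the same six carbons, with C8 and C10 as its methylene ends. Now look at the carbon-carbon bonds along that chain. C8-C5 rises to a double bond, and C7-C10 rises to a double bond. C5-C1 drops to a single bond, and C9-C7 drops to a single bond. C1-C9 rises to a double bond, and this is the middle double bond of the triene.

The geometries come from B3LYP-D3(BJ)/def2-SVP and stay the same at both levels; each reaction energy is taken between the separate, relaxed molecules of the two sides; the energies are electronic, in the gas phase. This step's reaction energy reads 13.2 kcal/mol at B3LYP-D3(BJ)/def2-SVP and 16.7 kcal/mol at B3LYP-D3(BJ)/def2-TZVP; the shift is +3.5 kcal/mol. In this class, with 137 steps counted, the median shift is +3.2 kcal/mol and eight of ten fall between +1.7 kcal/mol and +3.9 kcal/mol; this step, one of those counted, lies inside that span. Given a further step of the class, add 3.2 kcal/mol to its reaction energy at B3LYP-D3(BJ)/def2-SVP to estimate the one at B3LYP-D3(BJ)/def2-TZVP; the margin is 1.5 kcal/mol, as far as that span reaches from the median; that margin is on the change of level alone. For this step the rule yields 13.2 kcal/mol plus 3.2 kcal/mol, that is 16.4 kcal/mol, against 16.7 kcal/mol at B3LYP-D3(BJ)/def2-TZVP, 0.3 kcal/mol away, inside the margin.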